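In `CO[c:1]1o[cH:9][cH:6][cH:3]1` a methoxy group sits on C1, next to the ring oxygen, and C9 on the other side of that oxygen carries only hydrogen. In `O=C[CH:5]=[CH2:2]` the aldehyde group is attached to C5, and C2 is a plain methylene end. The product `CO[C@@:1]12O[C@@H:9]([CH:6]=[CH:3]1)[CH2:2][C@H:5]2C=O` shows what has to happen. C1-C5 forms and C9-C2 forms, which joins the two molecules into a bicycle bridged by the ring oxygen. C3-C6 rises to a double bond, while C5-C2 drops to a single bond. At the transition state the reacting atoms form a ring of six atoms, in the endo arrangement with the s-cis form of the aldehyde partner.

The forecaster reasoned that the methoxy group pushes electron density into the furan ring and that the aldehyde group pulls it out of the alkene. Such a well-matched pair should react more easily than an unsubstituted furan with a plain alkene. The forecaster argued that the cyclic stabilisation of the furan has to be given up and that this cost would work against the barrier. For the reaction energy, the forecaster thought that the same cost would offset a good part of the gain from turning two pi bonds into two sigma bonds.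

A convention comes before any energy: what follows is electronic energy at ωB97M-V/def2-TZVP on geometries from B3LYP-D3(BJ)/def2-SVP in the gas phase wherever nothing else is named, with each barrier counted from the separated molecules. For the saddle point the calculation gives a 13.3 kcal/mol barrier in electronic energy above the separated molecules at ωB97M-V/def2-TZVP//B3LYP-D3(BJ)/def2-SVP in the gas phase. The blind forecast of 13.0 kcal/mol for the barrier in electronic energy above the separated molecules at ωB97M-V/def2-TZVP//B3LYP-D3(BJ)/def2-SVP in the gas phase came out 0.3 kcal/mol too low, which counts as a hit. On the energy of the whole step, the blind forecast of -15.0 kcal/mol for the reaction energy in electronic energy between the separate, relaxed molecules of the two sides at ωB97M-V/def2-TZVP//B3LYP-D3(BJ)/def2-SVP in the gas phase came out 1.7 kcal/mol too high, which counts as a hit.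

The same saddle point carries other numbers as the kind of energy is changed. As a start, going from electronic energy to electronic energy with zero-point energy at B3LYP-D3(BJ)/def2-SVP in the gas phase raises the barrier, counted from the separated molecules, by 1.5 kcal/mol. Next in line, going from electronic energy to enthalpy at B3LYP-D3(BJ)/def2-SVP in the gas phase moves the barrier, counted from the separated molecules, by 0.8 kcal/mol, which counts as about the same. The free energy of activation is the difference in free energy between the transition state and the chosen starting point, the quantity that enters a rate constant. Going from electronic energy to free energy (harmonic, 1 atm) at B3LYP-D3(BJ)/def2-SVP in the gas phase raises the barrier, counted from the separated molecules, by 14.2 kcal/mol. With the other standard state the computed result is a 25.6 kcal/mol barrier in free energy (harmonic, 1 M) above the separated molecules at ωB97M-V/def2-TZVP//B3LYP-D3(BJ)/def2-SVP in the gas phase. Treating the low modes after Grimme leaves a 25.9 kcal/mol barrier in free energy (low modes after Grimme, 1 M) above the separated molecules at ωB97M-V/def2-TZVP//B3LYP-D3(BJ)/def2-SVP in the gas phase.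

The starting point of the count is the remaining choice. Before they react the two partners can form a complex, and from that zero the calculation finds a 14.8 kcal/mol barrier in electronic energy above the complex of the two partners at ωB97M-V/def2-TZVP//B3LYP-D3(BJ)/def2-SVP in the gas phase. At the level of the geometry optimisation, counted from the complex of the two partners the barrier in electronic energy at B3LYP-D3(BJ)/def2-SVP in the gas phase is 4.2 kcal/mol higher than counted from the separated molecules. The depth of the complex is no sharp number here: in a double-zeta basis close partners borrow each other's basis functions, and that lowers both the complex and the transition state by a few kcal/mol against the separated molecules.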